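Student: What does this step do to its atoms, and what barrier belongs to it?

Tutor: Start with the groups as the drawing gives them: `C#[C:2][CH:9](N)/[C:3](O)=[N:7]/C>>C#[C:2][N:7](C)/[C:3](O)=[CH:9]\N`. A class means here the same pattern of bonds that form, break or change their order, between the same elements; its members are steps of two public data sets, computed anew.

The reactant on the left is an open chain, uncharged as drawn. C9 is a saturated carbon with four different substituents: one hydrogen, an amino group, an ethynyl group attached through C2, and C3. C2 is the inner carbon of that ethynyl group, held by a triple bond to an end carbon that carries one hydrogen. Next to C9 stands C3, which bears a hydroxy group and a double bond to N7. N7 carries a methyl group. Now trace the chain C2, C9, C3, N7: these four atoms are linked in that order, and C2 and N7 share no bond in the reactant.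

The ethynyl group now changes its point of attachment, from C9 to N7. N7-C2 forms and C9-C2 breaks, so one bond forms and one breaks. In the same step, C9-C3 rises to a double bond and C3-N7 drops to a single bond. At the saddle point, C2, C9, C3 and N7 form a ring of four atoms. The triple bond stays intact through the step, and the hydroxy, amino and methyl groups stay on their atoms.

What is new in the product is an ethynyl group on nitrogen: N7 bears it beside the methyl group and C3. The new double bond joins C3, with its hydroxy group, to C9, which now bears the amino group and one hydrogen.

Electronic energies in the gas phase, barriers from the minimum at the reactant end of the path; both levels on geometries from B3LYP-D3(BJ)/def2-SVP. This step's barrier reads 84.0 kcal/mol at B3LYP/def2-SVP and 83.6 kcal/mol at B3LYP-D3(BJ)/def2-SVP, a move by -0.4 kcal/mol. Of its class 282 steps are computed alike: for them that move has a median of -0.1 kcal/mol, and eight of ten lie between -0.8 kcal/mol and +0.5 kcal/mol: this step lies inside that span. The class's median move, -0.1 kcal/mol, is small: what counts on a next step of this class computed alike is the allowance: the barrier at B3LYP/def2-SVP with the median added came within 0.7 kcal/mol of the barrier at B3LYP-D3(BJ)/def2-SVP in eight of ten or more of these steps. For this step too the sum came within the allowance: 83.9 kcal/mol, 0.3 kcal/mol from its barrier at B3LYP-D3(BJ)/def2-SVP; taken as it is, the barrier at B3LYP/def2-SVP misses that at B3LYP-D3(BJ)/def2-SVP by 0.4 kcal/mol; this step is itself among the 282 steps counted.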